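The groups around the reacting atoms can be read from the drawing `c1c(cc(Cl)c(/C=N\NC(c2ccoc2C)=O)[c:7]1[O-:1])Cl.c1c(ccc(c1)F)[CH2:6][Br:5]>>N(/N=C\c1[c:7](cc(Cl)cc1Cl)[O:1][CH2:6]c1ccc(F)cc1)C(c1ccoc1C)=O.[Br-:5]`. In the substrate, O1 carries the negative charge and is bonded to ring carbon C7. The same ring bears two chlorine atoms, and the ring carbon next to C7 carries a side arm with a carbon-nitrogen double bond and an amide group. In the fluorobenzyl bromide, C6 is a methylene carbon bonded to Br5 and to a ring that has fluorine para to it.

The step is an SN2 attack on an alkyl halide by an aryloxide. The O1-C6 bond forms and the C6-Br5 bond breaks.

What should the structures imply for the cost of this step? The forecaster reasoned that the charge on O1 would spread into the ring and the side arm. It expected the two chlorine atoms to draw density away as well. That weakening should raise the barrier. The forecaster judged C6 a good electrophile because the attached ring would conjugate with the transition-state orbital. Bromide should be an excellent leaving group. The forecaster reasoned that the anion would give up some stabilising contacts on reaching the collinear geometry.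

What should the transition state look like? The forecaster expected an exergonic step and a transition state between somewhat early and central. It pictured moderate progress on both bonds. It expected C6-Br5 to be stretched and O1-C6 to remain long.

How long are the two bonds in the calculation? The optimised structures have C6-Br5 of length 1.98 Å at the path's reactant end and O1-C6 measuring 1.46 Å at the path's product end. The saddle point shows 1.91 Å for O1-C6 and 2.64 Å for C6-Br5 at the saddle. The guess of 2.02 Å for O1-C6 came out 0.11 Å too long. For the breaking bond, the forecast of 2.33 Å for C6-Br5 lay 0.31 Å too short.

What do the bond orders say? GFN2-xTB supplied the Wiberg bond orders and the charges. The optimised saddle point shows O1-C6 with a bond order of 0.41 at the saddle point, C6-Br5 with a bond order of 0.36 and C7-O1 with a bond order of 1.22.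

Which partner gives charge to the other? The substrate has given up charge at the transition state, and the fluorobenzyl bromide has taken up charge at the saddle point.

How high is the step? The origin of the energies and geometries is a neural network potential, OrbMol v2. Counting starts at the partners' complex, with gas-phase free energy (low modes treated after Grimme, 298 K, 1 atm), except where stated. The calculation arrives at a barrier that comes to 20.8 kcal/mol. The blind forecast of 13.0 kcal/mol for the barrier came out 7.8 kcal/mol too low. A single starting conformer stands behind the barrier. The potential stands in for ωB97M-V in def2-TZVPD.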